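`COC[C:5]1([C:3](=O)[N:2]=[N+:4]=[N-:1])CC1>>COC[C:5]1([N:2]=[C:3]=O)CC1.[N:4]#[N:1]`

`O=[C:3]([N:2]=[N+:4]=[N-:1])[C:5]1(c2ccc(Cl)cc2)CC1>>[N:1]#[N:4].O=[C:3]=[N:2][C:5]1(c2ccc(Cl)cc2)CC1`

As drawn, from left to right, either reaction is a Curtius rearrangement.

The methoxymethyl member and the 4-chlorophenyl member share one reacting core. Each reactant is an acyl azide built on a cyclopropane ring, a ring of three carbon atoms. The ring atom C5 carries the carbonyl carbon C3, and C3 carries the azide chain, which runs N2, N4, N1; N4 bears the formal positive charge and N1 the formal negative charge. The other two ring atoms are methylene carbons. In both reactions, two bonds break as drawn, C5-C3 and N2-N4, and one forms, C5-N2. C5 stays in the ring and exchanges its neighbour C3 for N2. C3-N2 rises to a double bond and C3 keeps its oxygen, so an isocyanate group stands on C5. N4-N1, drawn double in the azide, is a triple bond in the released dinitrogen. The products of each member are therefore a cyclopropyl isocyanate and dinitrogen. The one group that differs is the remaining substituent on C5: a methoxymethyl group in the methoxymethyl member, a 4-chlorophenyl group in the 4-chlorophenyl member. It sits directly on C5, an atom that loses one bond and gains another. None of the group's own bonds forms or breaks. The methoxymethyl group is joined to C5 through its methylene carbon; the 4-chlorophenyl group is joined through a benzene ring carbon, with chlorine on the ring position opposite.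

Both members' barriers are counted from the reactant at its lowest located minimum; two barriers that lie 1.0 kcal/mol or less apart count as too close to call; the numbers compared are electronic energies at B3LYP-D3(BJ)/def2-SVP; one set of geometries, from the gas phase, serves both media. The methoxymethyl member's barrier stands at 41.2 kcal/mol and the 4-chlorophenyl member's at 38.1 kcal/mol in the gas phase; between the two lies a gap of 3.1 kcal/mol, the 4-chlorophenyl member being the lower. In a conductor-like polarizable continuum model of toluene one finds a barrier of 39.9 kcal/mol for the methoxymethyl member and of 37.7 kcal/mol for the 4-chlorophenyl member; the 4-chlorophenyl member's is the lower by 2.2 kcal/mol. The methoxymethyl member's barrier moves by -1.3 kcal/mol from the gas phase to the conductor-like model of toluene, the 4-chlorophenyl member's by -0.4 kcal/mol; the gap between the two, counted as the 4-chlorophenyl member's barrier less the methoxymethyl member's, changes from -3.1 kcal/mol to -2.2 kcal/mol, by 0.9 kcal/mol. Over 238 counted pairs, made of 183 reactions of this class, the same change of medium moves a barrier by 0.8 kcal/mol in the median and a pair's gap by 0.1 kcal/mol, sizes without sign; eight of ten gaps move by 0.3 kcal/mol or less; 100 of the pairs have a gap that is called in the gas phase: in the conductor-like model of toluene the order is kept in 91 of these, turned round in none and too close to call in 9; this pair is one of those counted. When a further pair of the class is taken up, the gap in the gas phase stands for the gap in the conductor-like model of toluene, give or take 0.3 kcal/mol in eight cases of ten; a single barrier is another matter: its median move, 0.8 kcal/mol, is at least twice the gap's, 0.1 kcal/mol; these numbers are on the change of medium alone, not on how true the continuum model is. Here the gap moves by 0.9 kcal/mol, which is beyond the allowance of 0.3 kcal/mol; the pair's order holds: the 4-chlorophenyl member has the lower barrier in the gas phase and in the conductor-like model of toluene.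

How often such an estimate holds was counted on some computed cases of the class; for further cases it may hold less often.

On the same geometries the more reliable ωB97M-V/def2-TZVP gives gas-phase barriers of 32.3 kcal/mol for the methoxymethyl member and 30.5 kcal/mol for the 4-chlorophenyl member. In toluene, by the same solvent shifts as above, they become 31.0 kcal/mol for the methoxymethyl member and 30.1 kcal/mol for the 4-chlorophenyl member, so there the two barriers are too close to rank.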